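`Cc1ccc(/[N:9]=[CH:1]/[CH:8]=[CH:4]\[CH3:6])cc1>>Cc1ccc([NH:9]/[CH:1]=[CH:8]\[CH:4]=[CH2:6])cc1`

`c1ccc(C/[N:9]=[CH:1]/[CH:8]=[CH:4]\[CH3:6])cc1>>c1ccc(C[NH:9]/[CH:1]=[CH:8]\[CH:4]=[CH2:6])cc1`

As drawn, from left to right, either reaction is a [1,5] sigmatropic shift of hydrogen from a methyl group, cis to the imine carbon and facing the lone pair of nitrogen, to the nitrogen of a 1-azadiene, giving a dienamine.

The 4-methylphenyl member and the benzyl member share one reacting chain of five heavy atoms, running N9, C1, C8, C4, C6. In each reactant, N9 is doubly bonded to C1, C1 is singly bonded to C8, C8 is doubly bonded to C4, and C4 carries the methyl carbon C6, which holds the migrating hydrogen H6. The drawn change is the same in both reactions: H6-C6 breaks and H6-N9 forms. Along the chain, C1-N9 drops to a single bond, C8-C1 rises to a double bond, C4-C8 drops to a single bond, and C6-C4 rises to a double bond. The one group that differs sits on N9, an atom that gains a bond to the former H6. In the 4-methylphenyl member, N9 is attached directly to a carbon of a benzene ring that carries a methyl group at the opposite ring position. In the benzyl member, N9 is attached to a methylene carbon, and that carbon bears an unsubstituted phenyl ring. Each product has the former H6 on N9, keeps the varied group there, and ends in a terminal methylene at C6.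

Every barrier below is an electronic energy in the gas phase; the zero of both barriers is the reactant at its lowest located minimum; no lower barrier is named where the two lie within 1.0 kcal/mol; the geometries come from B3LYP-D3(BJ)/def2-SVP for both levels. The barriers at B3LYP/def2-SVP are 26.2 kcal/mol for the 4-methylphenyl member and 29.3 kcal/mol for the benzyl member; the 4-methylphenyl member's is the lower by 3.1 kcal/mol. The 4-methylphenyl member's barrier stands at 25.3 kcal/mol and the benzyl member's at 26.8 kcal/mol at B3LYP-D3(BJ)/def2-SVP; the gap is 1.5 kcal/mol, and the lower barrier is the 4-methylphenyl member's. Going from B3LYP/def2-SVP to B3LYP-D3(BJ)/def2-SVP, the barrier of the 4-methylphenyl member moves by -0.9 kcal/mol, that of the benzyl member by -2.5 kcal/mol; the gap between the two, counted as the benzyl member's barrier less the 4-methylphenyl member's, changes from +3.1 kcal/mol to +1.5 kcal/mol, by 1.6 kcal/mol. For the 97 pairs counted in this class, which 87 reactions make up, a barrier's move has a median size of 0.8 kcal/mol, a gap's move one of 0.3 kcal/mol, and eight of ten gaps move by no more than 0.6 kcal/mol; 64 of the pairs have a gap that is called at B3LYP/def2-SVP: at B3LYP-D3(BJ)/def2-SVP the order is kept in 61 of these, turned round in none and too close to call in 3; the count takes in this pair too. Where a further pair of the class comes in, take the gap at B3LYP/def2-SVP as the estimate of the gap at B3LYP-D3(BJ)/def2-SVP, usually to within 0.6 kcal/mol; against a gap's 0.3 kcal/mol, a barrier's own median move is 0.8 kcal/mol: twice as much or more; what is counted is what the change of level does to a pair's gap, not the error of either level. This pair's own move of the gap, 1.6 kcal/mol, lies beyond the 0.6 kcal/mol that covers eight cases of ten; the order of the two holds, with the 4-methylphenyl member the lower at B3LYP/def2-SVP as at B3LYP-D3(BJ)/def2-SVP.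

How often such an estimate holds was counted on some computed cases of the class; for further cases it may hold less often.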